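`COCC(=O)[N:7]=[S@:8](C)[CH2:4][C:2](Cl)=[CH2:5]`

Sulfur S8 carries a methyl group and the allyl chain through C4, and it is doubly bonded to N7. N7 carries an acyl group with a methoxy tail. The chlorine sits on C2, the middle carbon of the allyl chain, and C5 is the methylene end of its double bond. The reaction as drawn is `COCC(=O)[N:7]=[S@:8](C)[CH2:4][C:2](Cl)=[CH2:5]>>COCC(=O)[N:7]([CH2:5][C:2](Cl)=[CH2:4])[S:8]C`. The step drawn here, read from left to right, is a [2,3] rearrangement of an allyl sulfilimine to an N-allyl sulfenamide. The new bond C5-N7 forms and C4-S8 breaks, while C2-C4 rises to a double bond and C5-C2 drops to a single bond.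

The forecaster pictured one cyclic shift of the allyl group from sulfur to nitrogen. It reasoned that the acyl group on N7 would draw charge out of the sulfur-nitrogen linkage and, mistakenly, that this would make the nitrogen a reasonable nucleophile, when in fact it makes the nitrogen less nucleophilic. The forecaster expected the chlorine on C2 to change the barrier only slightly. The forecaster judged that a soft sulfur atom would let the shift go without strong activation. For the energy of the step, the reactant's weak sulfur-nitrogen bond and carbon-sulfur bond would be traded for an ordinary sulfur-nitrogen single bond and a carbon-nitrogen bond. The forecaster expected the acyl group to become part of a normal amide, and it concluded that the exchange should release energy.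

How high is the climb? The setting, unless another is named: electronic energy, ωB97M-V/def2-TZVP//B3LYP-D3(BJ)/def2-SVP, the gas phase, with a barrier measured from the reactant at its lowest located minimum. The calculation gives a 20.4 kcal/mol barrier at ωB97M-V/def2-TZVP//B3LYP-D3(BJ)/def2-SVP in the gas phase, in electronic energy, above the reactant at its lowest located minimum. The blind forecast of 22.0 kcal/mol for the barrier in electronic energy above the reactant at its lowest located minimum at ωB97M-V/def2-TZVP//B3LYP-D3(BJ)/def2-SVP in the gas phase proved 1.6 kcal/mol too high, which counts as a hit.

Now the same saddle point on the ladder of energies. The next rung holds a 19.4 kcal/mol barrier at ωB97M-V/def2-TZVP//B3LYP-D3(BJ)/def2-SVP in the gas phase, in electronic energy with zero-point energy, above the reactant at its lowest located minimum. Then comes a 19.1 kcal/mol barrier at ωB97M-V/def2-TZVP//B3LYP-D3(BJ)/def2-SVP in the gas phase, in enthalpy, above the reactant at its lowest located minimum. The free energy begins with a 19.9 kcal/mol barrier at ωB97M-V/def2-TZVP//B3LYP-D3(BJ)/def2-SVP in the gas phase, in free energy (harmonic, 1 atm), above the reactant at its lowest located minimum. The treatment of the low modes brings a 19.6 kcal/mol barrier at ωB97M-V/def2-TZVP//B3LYP-D3(BJ)/def2-SVP in the gas phase, in free energy (low modes after Grimme, 1 atm), above the reactant at its lowest located minimum. A standard state is the reference at which a free energy is quoted: a fixed pressure for a gas, a fixed concentration for a dissolved species. The concentration scale brings a 19.9 kcal/mol barrier at ωB97M-V/def2-TZVP//B3LYP-D3(BJ)/def2-SVP in the gas phase, in free energy (harmonic, 1 M), above the reactant at its lowest located minimum and a 19.6 kcal/mol barrier at ωB97M-V/def2-TZVP//B3LYP-D3(BJ)/def2-SVP in the gas phase, in free energy (low modes after Grimme, 1 M), above the reactant at its lowest located minimum.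

The next thing to try is to hold the geometries and change the level. With the saddle point and the minima on both sides kept as optimised at B3LYP-D3(BJ)/def2-SVP, the barrier in electronic energy above the reactant at its lowest located minimum in the gas phase comes to 13.1 kcal/mol at B3LYP-D3(BJ)/def2-SVP, 15.0 kcal/mol at B3LYP/6-31G(d), 17.6 kcal/mol at M06-2X/6-311+G(d,p), 19.9 kcal/mol at ωB97X-D/def2-TZVP and 20.4 kcal/mol at ωB97M-V/def2-TZVP. Set against the level of the geometries, from B3LYP-D3(BJ)/def2-SVP to B3LYP/6-31G(d)//B3LYP-D3(BJ)/def2-SVP the barrier, counted from the reactant at its lowest located minimum, rises by 1.9 kcal/mol; both barriers are in electronic energy in the gas phase. Next, from B3LYP-D3(BJ)/def2-SVP to M06-2X/6-311+G(d,p)//B3LYP-D3(BJ)/def2-SVP the barrier, counted from the reactant at its lowest located minimum, rises by 4.5 kcal/mol; both barriers are in electronic energy in the gas phase. And from B3LYP-D3(BJ)/def2-SVP to ωB97X-D/def2-TZVP//B3LYP-D3(BJ)/def2-SVP the barrier, counted from the reactant at its lowest located minimum, rises by 6.8 kcal/mol; both barriers are in electronic energy in the gas phase.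

That leaves where the step leads. The geometry level gives a reaction energy of -35.5 kcal/mol at B3LYP-D3(BJ)/def2-SVP in the gas phase, in electronic energy, between the minima at the two ends of the path. The step has a reaction energy of -25.7 kcal/mol at ωB97M-V/def2-TZVP//B3LYP-D3(BJ)/def2-SVP in the gas phase, in electronic energy, between the minima at the two ends of the path. It also has a reaction energy of -22.6 kcal/mol at ωB97M-V/def2-TZVP//B3LYP-D3(BJ)/def2-SVP in the gas phase, in electronic energy, between the reactant and the product, each at its lowest located minimum. The blind forecast of -21.0 kcal/mol for the reaction energy in electronic energy between the reactant and the product, each at its lowest located minimum at ωB97M-V/def2-TZVP//B3LYP-D3(BJ)/def2-SVP in the gas phase proved 1.6 kcal/mol too high, which counts as a hit.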